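The bonds to be made and broken are read from the labelled reaction as drawn: `C[C:8](C)=[S+:9][O-:1].C[C:3]#[C:7]C1CCC1>>C[C:8]1(C)[S:9][O:1][C:7](C2CCC2)=[C:3]1C`. The step drawn here, read from left to right, is a 1,3-dipolar cycloaddition of a sulfine (a thiocarbonyl oxide) to an alkyne. Two bonds form, C8-C3 and O1-C7, and no bond breaks outright. The sulfine `C[C:8](C)=[S+:9][O-:1]` supplies the three atoms C8, S9 and O1. In it, C8 carries two methyl groups and is doubly bonded to S9; S9 bears a positive formal charge and is singly bonded to O1, which bears a negative formal charge. The alkyne `C[C:3]#[C:7]C1CCC1` supplies C3 and C7, with a methyl group on C3 and a cyclobutyl group on C7. The carbon end of the sulfine, C8, joins the methyl-bearing alkyne carbon C3, and the oxygen end, O1, joins the cyclobutyl-bearing alkyne carbon C7. C8-S9 drops to a single bond, and C3-C7 drops to a double bond. The product `C[C:3]1=[C:7](C2CCC2)[O:1][S:9][C:8]1(C)C` is a neutral five-membered ring of C8, S9, O1, C7 and C3, with no formal charge on S9 or O1. A solvent model enters by single points alone, on the geometries optimised in the gas phase; the zero of every barrier is the separated molecules; every barrier here is an electronic energy at B3LYP-D3(BJ)/def2-SVP. This step's barrier stands at 14.8 kcal/mol in the gas phase and at 18.1 kcal/mol in a conductor-like polarizable continuum model of acetonitrile, and the shift is +3.3 kcal/mol. In the class as counted, 695 steps, eight of ten shifts lie from +1.5 kcal/mol to +4.2 kcal/mol, around a median of +3.1 kcal/mol; this step, itself counted, lies within that span. Should a further step of the class come up, the class's rule gives that step's barrier in the conductor-like model of acetonitrile as the one in the gas phase plus 3.1 kcal/mol, plus or minus 1.6 kcal/mol, the span's greatest distance from the median; the margin tells how well the one medium's barrier can stand in for the other's, nothing on the continuum model's accuracy; more than half of the median shift is margin here (1.6 kcal/mol of 3.1 kcal/mol): the direction carries to a further step, the size much less so. For the step at hand, 14.8 kcal/mol plus 3.1 kcal/mol gives 17.9 kcal/mol, while the conductor-like model of acetonitrile gives 18.1 kcal/mol, a distance of 0.2 kcal/mol, inside the margin; with nothing added the gap would be 3.3 kcal/mol. The def2-SVP basis is too small for the bonds of oxidised sulfur. On the same geometries the more reliable ωB97M-V/def2-TZVP gives this step a gas-phase barrier of 24.7 kcal/mol.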